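Note to self, one step to walk through: `C[C:3]1([C:9](=O)c2ccncc2)[CH:1]=[CH:6][CH:5]=[CH:4]1>>C[C:3]1=[CH:4][CH:5]=[CH:6][C@@H:1]1[C:9](=O)c1ccncc1`.

First thought on seeing these structures: the forecaster pictured C9 bridging the ring edge between C3 and C1. The forecaster expected C9 to sit roughly equidistant from both carbons.

The step drawn here, read from left to right, is a [1,5]-sigmatropic shift of an acyl group around a cyclopentadiene ring.

Start with what the drawing gives. The ring has five carbons: C3, C1, C6, C5 and C4. On the left, C3 is quaternary. It carries a methyl group, the carbonyl carbon C9 and its two ring neighbours, C1 and C4. C9 carries the oxygen and a pyridine ring, and both stay on it on the right. The ring double bonds on the left are C1-C6 and C5-C4. On the right, C9 sits on C1, and C3 keeps its methyl group. C1 is the one saturated ring carbon on the right, as C3 is on the left. So C9-C3 breaks and C9-C1 forms. C3-C4 rises to a double bond, and so does C6-C5. C1-C6 drops to a single bond, and so does C5-C4.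

Back to the forecaster, on the height of the climb. The forecaster reasoned that the diene would simply slide over by one position. The forecaster expected C3 to become part of the double bond to C4. The forecaster reasoned that the electrophilic carbonyl carbon could accept density from the diene during the transfer. The forecaster expected the pyridine ring to sharpen that electron-poor character and to keep the barrier from rising. The forecaster thought the quaternary C3 would gain from becoming a planar centre. From these points the forecaster guessed a figure for the barrier.

On the shape of the saddle point, the forecaster judged the step to be close to thermoneutral. The forecaster expected a symmetric bridged path, and it concluded that the transition state would be central. The forecaster expected C9-C1 and C9-C3 both to be stretched, and it guessed a length for each. The forecaster expected the forming bond to be marginally the longer of the two.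

So, the calculation. The height of the climb is the thing to settle here.

What follows is electronic energy at ωB97M-V/def2-TZVP on geometries from B3LYP-D3(BJ)/def2-SVP in the gas phase, with each barrier counted from the reactant at its lowest located minimum, wherever nothing else is named.

For the height itself, one set of structures, the saddle point and the minima on both sides as optimised at B3LYP-D3(BJ)/def2-SVP, gives a barrier in electronic energy above the reactant at its lowest located minimum in the gas phase of 26.5 kcal/mol at B3LYP-D3(BJ)/def2-SVP, 26.9 kcal/mol at B3LYP-D3(BJ)/6-31G(d), 28.4 kcal/mol at M06-2X/6-311+G(d,p), 28.9 kcal/mol at M06-2X/6-31G(d) and 29.3 kcal/mol at ωB97M-V/def2-TZVP.

The blind forecast of 24.0 kcal/mol for the barrier in electronic energy above the reactant at its lowest located minimum at ωB97M-V/def2-TZVP//B3LYP-D3(BJ)/def2-SVP in the gas phase was 5.3 kcal/mol too low.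

Next comes the geometry at the migrating carbon. Take the breaking bond: the optimised structures have C9-C3 measuring 1.54 Å at the reactant end of the path, and the saddle point has C9-C3 measuring 1.95 Å at the transition state.

The forecast of 2.12 Å for C9-C3 was 0.17 Å too long.

Now the forming bond, where the saddle point has C9-C1 measuring 1.98 Å and the other side of the path has C9-C1 measuring 1.53 Å at the product end of the path.

On this distance, the blind forecast of 2.18 Å for C9-C1 at the transition state was 0.20 Å too long.

Side by side, C9-C1 at the transition state, 1.98 Å, and C9-C3, 1.95 Å, are about the same.

How far has each bond come at the saddle point? Charges are IAO charges and bond orders are Wiberg bond orders in the IAO basis, at B3LYP-D3(BJ)/def2-SVP.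

The two bonds at C9 show a bond order of 0.39 for C9-C1 at the transition state and a bond order of 0.41 for C9-C3.

Around the ring, the bonds drawn double on the right carry a bond order of 1.31 for C3-C4 and a bond order of 1.40 for C6-C5.

Those drawn double on the left carry a bond order of 1.38 for C1-C6 and a bond order of 1.46 for C5-C4.

Set against where each bond starts and ends, C9-C1 stands at 40% of its change in bond order, and C9-C3 stands at 57% of its change in bond order.

At the transition state, C9-C1 is less advanced than C9-C3.

For the pair, on average the two forming and breaking bonds stand at 48% of their change in bond order at the transition state.

The path has a single stage.

On the look of the transition state, the blind forecast that the transition state would be central holds: this is a central transition state.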